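The starting structures are the azide `C[N:4]=[N+:6]=[N-:1]` and the alkene `CN(C)C(=O)[CH:3]=[C:2](C)C`. In the azide, N4 carries a methyl group, N6 is the central nitrogen with the formal positive charge, and N1 is the terminal nitrogen, with the formal negative charge and no substituent. In the alkene, the double bond C2-C3 has two unlike ends. C2 carries two methyl groups and no hydrogen. C3 carries one hydrogen and the dimethylcarbamoyl group, whose carbonyl carbon is bonded directly to C3. The outer nitrogens N4 and N1 are the atoms of the azide that can bond to the alkene, and C2 and C3 are the atoms of the alkene that can receive them. Two pairings exist.

One pairing is drawn as `C[N:4]=[N+:6]=[N-:1].CN(C)C(=O)[CH:3]=[C:2](C)C>>CN(C)C(=O)[C@H:3]1[N:1]=[N:6][N:4](C)[C:2]1(C)C`. Its new bonds are N4-C2 and N1-C3, and it will be called the terminal-nitrogen path, for the nitrogen that C3 reaches. In its product the methyl-bearing N4 sits on C2, next to the two methyl groups there, while C3 keeps its hydrogen and the dimethylcarbamoyl group. The other pairing is drawn as `C[N:4]=[N+:6]=[N-:1].CN(C)C(=O)[CH:3]=[C:2](C)C>>CN(C)C(=O)[C@@H:3]1[N:4](C)[N:6]=[N:1][C:2]1(C)C`. Its new bonds are N4-C3 and N1-C2, and it will be called the substituted-nitrogen path. In its product N4 sits on C3, and the unsubstituted N1 sits on C2. Each product is a ring of five atoms. On each path C2-C3 drops to a single bond and N4-N6 drops to a single bond.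

The forecaster reasoned that the two methyl groups on C2 would decide between the pairings. It reasoned that a methyl-bearing nitrogen arriving at C2 would pay a heavy cost. The forecaster judged that this cost would outweigh the electronic bias between the two pairings. The forecaster expected that the substituted-nitrogen path would have the lower barrier, and it guessed a size for the gap.

Unless something else is named, an energy here is an electronic energy at ωB97M-V/def2-TZVP on geometries from B3LYP-D3(BJ)/def2-SVP in the gas phase and a barrier is counted from the separated molecules. The blind forecast that the dimethylcarbamoyl-bearing carbon at substituted nitrogen path would have the lower barrier does not hold: the barrier in electronic energy above the separated molecules at ωB97M-V/def2-TZVP//B3LYP-D3(BJ)/def2-SVP in the gas phase on the dimethylcarbamoyl-bearing carbon at terminal nitrogen path, 18.2 kcal/mol, is lower than that on the dimethylcarbamoyl-bearing carbon at substituted nitrogen path, 19.3 kcal/mol. On the size of the gap, the blind forecast of 2.5 kcal/mol for the gap by which the dimethylcarbamoyl-bearing carbon at substituted nitrogen path would lie below the other, both barriers taken in electronic energy above the separated molecules at ωB97M-V/def2-TZVP//B3LYP-D3(BJ)/def2-SVP in the gas phase, came out 3.6 kcal/mol too large.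

The saddle points come next. By bond order is meant the Wiberg bond order in the IAO basis, at B3LYP-D3(BJ)/def2-SVP. Both transition states have the reacting atoms in a ring of five atoms, and both are s-cis, with the carbonyl oxygen on the same side of its bond to C3 as the double bond between C2 and C3. The terminal-nitrogen path is taken up here. N4-C2 has made 36% of its change in bond order at the transition state of the dimethylcarbamoyl-bearing carbon at terminal nitrogen path, and N1-C3 has made 35% of its change in bond order. At the transition state of the dimethylcarbamoyl-bearing carbon at terminal nitrogen path, N4-C2 and N1-C3 are about equally far along, with a synchronicity of 0.98 at the transition state of the dimethylcarbamoyl-bearing carbon at terminal nitrogen path. The substituted-nitrogen path has its own pair of new bonds. N4-C3 has made 34% of its change in bond order at the transition state of the dimethylcarbamoyl-bearing carbon at substituted nitrogen path, and N1-C2 has made 41% of its change in bond order. The optimised structure there has a synchronicity of 0.91 at the transition state of the dimethylcarbamoyl-bearing carbon at substituted nitrogen path.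

With both saddle points described, the two paths can be set side by side. The dimethylcarbamoyl-bearing carbon at terminal nitrogen path is favoured over the dimethylcarbamoyl-bearing carbon at substituted nitrogen path, of the paths computed. In numbers, the barrier in electronic energy above the separated molecules at ωB97M-V/def2-TZVP//B3LYP-D3(BJ)/def2-SVP in the gas phase of the dimethylcarbamoyl-bearing carbon at substituted nitrogen path lies 1.1 kcal/mol above that of the dimethylcarbamoyl-bearing carbon at terminal nitrogen path.

Where do the two saddle points stand along their paths? The transition state is early in both paths, and the mean share of their change in bond order that the two forming bonds have made at the transition state of the dimethylcarbamoyl-bearing carbon at terminal nitrogen path, 35%, and that at the transition state of the dimethylcarbamoyl-bearing carbon at substituted nitrogen path, 37%, are about the same. Synchronicity is the next question. The synchronicity at the transition state of the dimethylcarbamoyl-bearing carbon at substituted nitrogen path, 0.91, is smaller than that at the transition state of the dimethylcarbamoyl-bearing carbon at terminal nitrogen path, 0.98. Turning to the products, the reaction energy in electronic energy between the separate, relaxed molecules of the two sides at ωB97M-V/def2-TZVP//B3LYP-D3(BJ)/def2-SVP in the gas phase on the dimethylcarbamoyl-bearing carbon at substituted nitrogen path, -31.0 kcal/mol, is lower than that on the dimethylcarbamoyl-bearing carbon at terminal nitrogen path, -29.4 kcal/mol. The last comparison uses the energies of the geometry calculation itself: the barrier in electronic energy above the separated molecules at B3LYP-D3(BJ)/def2-SVP in the gas phase on the dimethylcarbamoyl-bearing carbon at substituted nitrogen path, 13.4 kcal/mol, is higher than that on the dimethylcarbamoyl-bearing carbon at terminal nitrogen path, 12.1 kcal/mol.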